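Question: which bonds change in the step `COC(=O)[c:9]1[n:8][n:10][cH:1][n:5][n:6]1.CC(C)[C:7]#[CH:2]>>COC(=O)[C@@:9]12[N:8]=[N:10][C@@H:1]([N:5]=[N:6]1)[CH:2]=[C:7]2C(C)C`, and how high is its barrier?

The ring of `COC(=O)[c:9]1[n:8][n:10][cH:1][n:5][n:6]1` holds four nitrogens and two carbons. C9 carries the methyl ester group and has N8 and N6 as neighbours; C1 carries a hydrogen and has N10 and N5 as neighbours. These two carbons face each other across the ring, with the nitrogen pairs N8-N10 and N6-N5 between them. In `[CH:2]#[C:7]C(C)C`, C7 carries the isopropyl group, and C2, at the end of the triple bond, carries a hydrogen.

As drawn, from left to right, this step is a Diels-Alder reaction of an azine with an alkyne.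

The ring brings C9 and C1 to the reaction, and the alkyne brings C7 and C2. Two bonds form: C9-C7 joins the carbon with the ester group to the carbon with the isopropyl group, and C1-C2 joins the two carbons that carry hydrogen. C7-C2, a triple bond in the alkyne, drops to a double bond. In the former ring, C9-N6, C9-N8, N5-C1 and N10-C1 each drop to a single bond, while N6-N5 and N8-N10 each rise to a double bond.

New in `COC(=O)[C@:9]12[N:8]=[N:10][C@H:1]([CH:2]=[C:7]1C(C)C)[N:5]=[N:6]2` is a bicyclic skeleton: C9 and C1 are its bridgeheads, linked by three bridges of two atoms each, every bridge a double bond. C9 now bears the ester group, N8, N6 and C7, and C1 bears its hydrogen, N10, N5 and C2.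

One level throughout, B3LYP-D3(BJ)/def2-SVP, geometries and harmonic frequencies included; 298.15 K, ideal gases at 1 atm each; in this class two molecules meet at the saddle point; each barrier is taken from the separated molecules. A Gibbs free energy of activation adds to the electronic barrier the changes in zero-point energy, thermal enthalpy and, times minus the temperature, entropy. This step's barrier is 8.4 kcal/mol in electronic energy and 23.7 kcal/mol in free energy: a correction of +15.3 kcal/mol. At the saddle point the two partners travel and tumble as one body; the free motion that is lost shows in the entropy term, +14.8 kcal/mol by itself. 182 steps counted for the class: a median correction of +14.5 kcal/mol, four in five between +12.5 kcal/mol and +16.4 kcal/mol; this step's correction lies inside that range. Add 14.5 kcal/mol to a further step's electronic barrier to estimate its barrier in free energy; of the class's counted steps at least four in five lay within the margin, 2.0 kcal/mol. 8.4 kcal/mol plus 14.5 kcal/mol makes 22.9 kcal/mol; computed: 23.7 kcal/mol; the gap, 0.8 kcal/mol, lies inside the margin.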